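Start with what hangs on the four-membered ring in front of you: two methyl groups on one carbon, a carbonyl group next to that carbon on one side, and a nitro group on the alkene carbon next to it on the other side: `C[C:4]1(C)[C:7](=O)[CH:6]=[C:5]1[N+](=O)[O-]>>C[C:4](C)=[C:5]([N+](=O)[O-])[CH:6]=[C:7]=O`. The step drawn here, read from left to right, is an electrocyclic ring opening of a cyclobutenone to a vinylketene.

Which atom is which? C4 is the ring carbon with the two methyl groups, and it bears no hydrogen. C7 is the carbonyl carbon, joined to C4 and to C6. C6 carries the one hydrogen on the ring. C5 carries the nitro group, bonded through its nitrogen, which has the formal plus charge, while one of the two oxygens has the formal minus charge. The ring runs from C4 to C7, on to C6 and C5, and back to C4, and its one double bond lies between C5 and C6.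

Which bond is lost? C7-C4 breaks: this is the single bond between the carbonyl carbon and the carbon with the two methyl groups. No bond forms between atoms that were apart in the reactant. What happens to the other ring bonds? C7-C6 rises to a double bond, C5-C4 rises to a double bond, and C6-C5 drops to a single bond.

What is new in the product? It is an open chain, in which C7 bears two double bonds, one to its oxygen and one to C6, and C4 bears its two methyl groups and a double bond to C5.

On geometries from B3LYP-D3(BJ)/def2-SVP throughout: electronic energies in the gas phase, with barriers from the reactant at its lowest located minimum. From B3LYP-D3(BJ)/def2-SVP to ωB97M-V/def2-TZVP this step's barrier goes from 24.6 kcal/mol to 28.8 kcal/mol: by +4.2 kcal/mol. Its class, 578 steps computed alike, has a median of +3.4 kcal/mol for that change, with eight of ten from +2.4 kcal/mol to +4.4 kcal/mol: this step lies inside that span. For a next step of this class computed alike: add the class's median to the barrier at B3LYP-D3(BJ)/def2-SVP and allow for 1.0 kcal/mol: so near the sum came to the barrier at ωB97M-V/def2-TZVP in eight of ten or more of these steps. On this step itself 24.6 kcal/mol with the median added gives 28.0 kcal/mol, 0.8 kcal/mol from the 28.8 kcal/mol at ωB97M-V/def2-TZVP: within that allowance.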